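Three bonds are made or broken in `COC(=O)C[CH-:8][N+:6](C)(C)[CH2:1][CH3:3]>>[CH2:3]=[CH2:1].COC(=O)C[CH2:8][N:6](C)C`: H3-C8 forms, H3-C3 breaks and C1-N6 breaks. As drawn, from left to right, this step is an alpha',beta elimination of a free ammonium ylide over five centres, the ylide carbon taking the beta hydrogen, giving an alkene and a tertiary amine.

On the left, the formal negative charge stands on C8 and the formal positive charge on N6, and these two atoms are bonded to each other. Four groups sit on N6: two methyl groups, the carbon C8 and the ethyl group through C1. C3 is the methyl carbon of that ethyl group, and H3 is one of its three hydrogens. C8 carries a methylene group, and this links it to the methyl ester group. Drawn as a chain, the reacting atoms run C8, N6, C1, C3, H3, which makes five atoms, and the two ends of that chain are the atoms that have to meet.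

On the right, C1 and C3 stand in ethene, `[CH2:3]=[CH2:1]`, where C3-C1 rises to a double bond. The other product is `COC(=O)C[CH2:8][N:6](C)C`, in which N6 and C8 are still bonded and carry no formal charge, and the former H3 sits on C8.

For the energies, the level is B3LYP-D3(BJ)/def2-SVP in the gas phase and the energies are given in electronic energy, unless something else is named; a barrier is counted from the minimum at the reactant end of the path. For the bonds, bond orders are Wiberg bond orders in the IAO basis.

Now follow the path from the reactant end. The atoms to watch are H3 with its two partners C3 and C8, and the pair C1 and N6. In the calculation, at 26% of the stretch of the path in which the bonds change the electronic energy at B3LYP-D3(BJ)/def2-SVP in the gas phase is 8.4 kcal/mol above the minimum at the reactant end of the path, with H3-C8 at 1.92 Å (bond order 0.15), H3-C3 at 1.15 Å (0.79), C1-N6 at 1.75 Å (0.71).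

Where does the transition state lie? The transition state lies at 37% of the stretch of the path in which the bonds change.

How high does it stand? The climb comes to a 9.2 kcal/mol barrier in electronic energy above the minimum at the reactant end of the path at B3LYP-D3(BJ)/def2-SVP in the gas phase. Beside it stands a 16.5 kcal/mol barrier in electronic energy above the minimum at the reactant end of the path at ωB97M-V/def2-TZVP//B3LYP-D3(BJ)/def2-SVP in the gas phase.

How far have the bond changes come at that point? Judged by how far the bond changes have come at the transition state, 26% on average (under 40% early, over 60% late), the transition state is early; the per cent of the stretch says where it lies on the way, which is another measure.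

Do H3-C3 and H3-C8, the two bonds at the moving hydrogen, change together or one after the other? Along the path H3-C3 and H3-C8 change together. For the saddle point itself, H3-C3 and H3-C8 are about equally far along at the transition state.

Where does C1-N6 stand beside these two at the transition state? At the transition state, C1-N6 is further along than H3-C8, and C1-N6 is further along than H3-C3 at the transition state.

Next come H3 and the pair C1 and N6 once more. The calculation has it that at 49% of the stretch of the path in which the bonds change the electronic energy at B3LYP-D3(BJ)/def2-SVP in the gas phase is 7.5 kcal/mol above the minimum at the reactant end of the path, with H3-C8 at 1.57 Å (bond order 0.39), H3-C3 at 1.33 Å (0.54), C1-N6 at 2.03 Å (0.41).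

The point at 49% of that stretch is not the path's end: its energy stands 43.7 kcal/mol above the minimum at the product end of the path. The whole step comes to a -36.2 kcal/mol reaction energy in electronic energy between the minima at the two ends of the path at B3LYP-D3(BJ)/def2-SVP in the gas phase.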